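`O=c1o[cH:4][cH:5][cH:6][cH:7]1.FC(F)(F)[CH:9]=[CH2:8]`

Which bonds have to be made and broken, C7-C8 and C4-C9 among them? Read them off the drawing: `O=c1o[cH:4][cH:5][cH:6][cH:7]1.FC(F)(F)[CH:9]=[CH2:8]>>O=C1O[C@@H:4]2[CH:5]=[CH:6][C@H:7]1[CH2:8][C@@H:9]2C(F)(F)F`. As drawn, from left to right, this step is a Diels-Alder reaction of a 2-pyrone with an alkene.

What do you have on the left? The pyrone is a six-membered ring holding one oxygen. Start at its carbonyl carbon and you meet the ring oxygen, then C4, C5, C6 and C7, and C7 closes back onto the carbonyl carbon. The other molecule is a three-carbon alkene: C8 is a methylene end, and C9 carries one hydrogen and the trifluoromethyl group. Where do the new bonds land? C7-C8 forms between the ring carbon next to the carbonyl carbon and the methylene end. C4-C9 forms between the ring carbon next to the ring oxygen and the carbon bearing the trifluoromethyl group. Is any link between two atoms lost? None is. C5-C4 drops to a single bond, C7-C6 drops to a single bond, and C8-C9 drops to a single bond, while C6-C5 rises to a double bond. And the right-hand side? You have one bicyclic molecule, with C4 and C7 as its bridgeheads, joined by three two-atom bridges: the ring oxygen with the carbonyl carbon, C5 with C6, and C9 with C8.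

The comparison is of electronic energies in the gas phase; by reaction energy is meant the difference between the separate, relaxed molecules of the two sides; both levels are run on one set of geometries, from B3LYP-D3(BJ)/def2-SVP. This step's reaction energy reads -28.4 kcal/mol at M06-2X/def2-TZVP and -31.7 kcal/mol at ωB97M-V/def2-TZVP, a shift of -3.3 kcal/mol. Within the class, over 317 counted steps, the shift has a median of -4.1 kcal/mol, eight of ten from -4.7 kcal/mol to -3.5 kcal/mol; among those counted, this step lies over that span. As to a further step of the class, take 4.1 kcal/mol off the value at M06-2X/def2-TZVP, and the result estimates that step's reaction energy at ωB97M-V/def2-TZVP, give or take 0.6 kcal/mol (how far that span reaches from its median); what the margin covers is the shift's spread among the counted steps, not the error of either level. Applied to this step, the rule turns -28.4 kcal/mol into -32.5 kcal/mol (less 4.1 kcal/mol), where ωB97M-V/def2-TZVP gives -31.7 kcal/mol, 0.8 kcal/mol away, outside the margin.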